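Here is today's problem. Take the reaction `C[N:1](C)[CH2:2]C#N>>C[NH+:1](C)[CH-:2]C#N`, treated at B3LYP-D3(BJ)/def2-SVP in the gas phase. What is the barrier, given as electronic energy and counted from the minimum at the reactant end of the path? And how long is each forming or breaking bond at the transition state?

Start with the structures, as you always do. In `C[N:1](C)[CH2:2]C#N` the amine nitrogen N1 carries two methyl groups and the carbon C2, and C2 holds the cyano group and the hydrogen H2. In `C[NH+:1](C)[CH-:2]C#N` that hydrogen sits on N1, which now bears a formal positive charge, while C2 bears a formal negative one. Which bonds change, then? Only two: C2-H2 breaks and N1-H2 forms. Both ends of the shift are direct neighbours, so the reacting atoms N1, C2 and H2 close a ring of three atoms at the saddle point.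

What remains open for you? Whether there is an intermediate, where the saddle point lies along the path, and what it costs. At this level, the path runs in one stage, and the transition state is central. For the geometry, the calculation gives N1-H2 at 1.18 Å and C2-H2 at 1.38 Å at the transition state. How is the charge spread there? The calculation gives C2 carrying an IAO charge of -0.40 e and H2 carrying an IAO charge of 0.32 e. The product side comes out with a reaction energy of 40.3 kcal/mol in electronic energy between the minima at the two ends of the path.

To sum up, the barrier is 65.0 kcal/mol in electronic energy, counted from the reactant, at B3LYP-D3(BJ)/def2-SVP in the gas phase. At the saddle point N1-H2 is 1.18 Å and C2-H2 is 1.38 Å.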